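The forecaster reasoned from this drawing alone: `C[N:4]=[N+:1]=[N-:9].C[C:7]#[C:8]c1cccc(F)c1>>C[n:4]1[n:1][n:9][c:7](C)[c:8]1-c1cccc(F)c1`. As drawn, from left to right, this step is a 1,3-dipolar cycloaddition of an azide to an alkyne. Partner A is `C[N:4]=[N+:1]=[N-:9]`, which bears N1, N4 and N9, and partner B is `C[C:7]#[C:8]c1cccc(F)c1`, which bears C7 and C8.

Let us read the drawing together before we touch any energy. N4 carries a methyl group, C7 carries a methyl group, and C8 carries the aryl ring with its meta fluorine. Two bonds form, N4-C8 and N9-C7, and they close a five-membered ring in the product, with N1 between the other two nitrogens.

Now we take the height of the climb as the forecaster saw it. The forecaster judged both partners to be unactivated. The forecaster argued that bending the linear azide and the linear alkyne toward each other would cost energy, and that the two substituents on the alkyne would add to that cost. The forecaster thought the meta fluorine would exert a weak pull on C8. The forecaster reasoned that counting from the complex of the two partners would add to the barrier as well.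

Then we come to the geometry that the forecaster pictured. The forecaster expected two long forming bonds. The forecaster mistook N9 for the most nucleophilic end of the azide, which is in fact the substituted nitrogen N4, and reasoned from this that N9 would attack C7, which should make N9-C7 the shorter contact. The forecaster judged that repulsion between the methyl group on N4 and the aryl ring would keep N4-C8 the longer one. The forecaster concluded that the transition state would be central, because the partners would have to distort before the barrier.

With all that on the board, we turn to the calculation. What follows is free energy (harmonic, 1 atm) at M06-2X/def2-TZVP on geometries from B3LYP-D3(BJ)/def2-SVP in the gas phase, with each barrier counted from the complex of the two partners, wherever nothing else is named. For this step the calculation gives a 29.9 kcal/mol barrier at M06-2X/def2-TZVP//B3LYP-D3(BJ)/def2-SVP in the gas phase, in free energy (harmonic, 1 atm), above the complex of the two partners. The blind forecast of 29.0 kcal/mol for the barrier in free energy (harmonic, 1 atm) above the complex of the two partners at M06-2X/def2-TZVP//B3LYP-D3(BJ)/def2-SVP in the gas phase was 0.9 kcal/mol too low, which counts as a hit. The same path carries a -56.6 kcal/mol reaction energy at M06-2X/def2-TZVP//B3LYP-D3(BJ)/def2-SVP in the gas phase, in free energy (harmonic, 1 atm), between the minima at the two ends of the path.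

We pause at the frontier orbitals of the two partners. Partner A has the HOMO of partner A at -7.0 eV at B3LYP-D3(BJ)/def2-SVP and the LUMO of partner A at -0.8 eV at B3LYP-D3(BJ)/def2-SVP. Partner B has the HOMO of partner B at -6.4 eV at B3LYP-D3(BJ)/def2-SVP and the LUMO of partner B at -1.1 eV at B3LYP-D3(BJ)/def2-SVP. The gap from the HOMO of partner A to the LUMO of partner B at B3LYP-D3(BJ)/def2-SVP, 5.9 eV, is larger than the gap from the HOMO of partner B to the LUMO of partner A at B3LYP-D3(BJ)/def2-SVP, 5.6 eV.

How far apart are the reacting atoms at the saddle point? The optimised structure has N4-C8 measuring 2.23 Å at the transition state. The forecast of 2.35 Å for N4-C8 was 0.12 Å too long, which counts as a hit. At the second contact we find N9-C7 measuring 2.14 Å. The forecast of 2.15 Å for N9-C7 was 0.01 Å too long, which counts as a hit. Side by side, N9-C7 at the transition state, 2.14 Å, is shorter than N4-C8, 2.23 Å. In the product ring we find N4-C8 measuring 1.37 Å at the product end of the path and N9-C7 measuring 1.36 Å.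

Next we need our terms for bonds and atoms. The charges are IAO charges and the bond orders are of Wiberg's kind, in the IAO basis, at B3LYP-D3(BJ)/def2-SVP. At the saddle point we write up an N4-C8 bond order of 0.25 at the transition state and an N9-C7 bond order of 0.31. The old framework stands at an N4-N1 bond order of 1.47, an N1-N9 bond order of 2.10 and a C8-C7 bond order of 2.42.

On the nitrogens we pass from -0.28 e on N4 at the reactant end of the path to -0.20 e on N4 at the transition state, and from -0.20 e on N9 at the reactant end of the path to -0.17 e on N9 at the transition state. On the carbons we pass from -0.08 e on C8 at the reactant end of the path to -0.05 e on C8 at the transition state, and from -0.03 e on C7 at the reactant end of the path to -0.03 e on C7 at the transition state. Over the whole partners we find a net charge of 0.00 e on partner A at the transition state and a net charge of 0.00 e on partner B at the transition state.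

That leaves the question of position along the path. N4-C8 has covered 20% of the way to its product bond order at the transition state, and N9-C7 has covered 23% of the way to its product bond order. The two forming bonds have made 22% of their change in bond order on average. N9-C7 and N4-C8 are about equally far along at the transition state, with a synchronicity of 0.94 at the transition state. Along the path the bonds change in one stage. The blind forecast that the transition state would be central does not hold: the saddle point is early.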